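Which bonds have to be made and broken, and between which labelled atoms, in `C[O:8][C@H:1](C)[C@@H:2](N)[CH2:5]N>>C[O:8][C@@H:2](N)[C@H:1](C)[CH2:5]N`?

The class of this step gathers steps that start from one molecule, drawn from two public data sets and recomputed alike, in each of which, as here, a carbon-carbon bond forms, a carbon-oxygen bond forms, a carbon-carbon bond breaks and a carbon-oxygen bond breaks. Of a structure only the changing bonds, and which of them have an atom in common, decide on membership; 10 non-hydrogen atoms is the largest member's size.

Two bonds form and two break, and each atom that changes partner is named here. At C5, C2-C5 breaks and C1-C5 forms. At O8, C1-O8 breaks and C2-O8 forms.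

What sits at these atoms in the reactant? The reactant is an open chain with no ring, carrying one ether oxygen and two primary amino groups. C1 bears O8, a methyl group and a hydrogen, and it is bonded to C2. C2 bears one amino group and a hydrogen. C5 is a methylene carbon that carries the other amino group. O8 is the oxygen of a methoxy group.

What shape do the reacting atoms take at the saddle point? There C1, C2, C5 and O8 form a ring of four atoms.

What is new in the product? C2 now bears the methoxy group along with its amino group and hydrogen, and C1 now bears the aminomethyl carbon C5 along with its methyl group and hydrogen.

Electronic energies in the gas phase, barriers from the minimum at the reactant end of the path; both levels on geometries from B3LYP-D3(BJ)/def2-SVP.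

This step's barrier reads 78.4 kcal/mol at B3LYP/def2-SVP and 77.3 kcal/mol at B3LYP-D3(BJ)/def2-SVP, a move by -1.1 kcal/mol. The class's own record, 95 steps computed alike: a median move of -0.6 kcal/mol, eight of ten from -1.2 kcal/mol to 0.0 kcal/mol: this step lies inside that span. For a next step of this class computed alike, add the class's median to its barrier at B3LYP/def2-SVP and allow 0.6 kcal/mol either way for the barrier at B3LYP-D3(BJ)/def2-SVP: the sum lay that near in eight of ten or more of the steps counted. If nothing is added, this step's barrier at B3LYP/def2-SVP is 1.1 kcal/mol off the one at B3LYP-D3(BJ)/def2-SVP; adding the median gives 77.8 kcal/mol and leaves 0.5 kcal/mol: within the allowance. This step is one of the 95 steps counted. On the same geometries the more reliable ωB97M-V/def2-TZVP gives this step a barrier of 85.7 kcal/mol.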